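Which bonds have to be made and broken in `Fc1ccc([C:4]#[N+:1][O-:5])cc1.C1[CH:2]=[CH:3]1>>Fc1ccc([C:4]2=[N:1][O:5][C@@H:3]3C[C@H:2]23)cc1`?

The step drawn here, read from left to right, is a 1,3-dipolar cycloaddition of a nitrile oxide to an alkene.

Two bonds have to be made: C4-C2 and O5-C3. As drawn, no atom leaves its partner. On the left stand two molecules. One is a nitrile oxide in which C4 is triple-bonded to N1, N1 carries a formal plus charge, and O5, singly bonded to N1, carries a formal minus charge. C4 also bears a benzene ring with a fluorine para to it. The other is cyclopropene, a ring of three carbons: C2 and C3 are joined by a double bond, each carries one hydrogen, and a methylene carbon bridges them. On the right stands one molecule with no formal charges. C4-N1 is a double bond there, and C2-C3 drops to a single bond. C4, N1, O5, C3 and C2 now form a ring of five atoms, with N1 bonded to O5 and O5 to C3. That ring shares C2-C3 with the ring of three carbons. C2 and C3 are both drawn as stereocentres.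

Electronic energies in the gas phase are used throughout; each reaction energy is taken between the separate, relaxed molecules of the two sides; one set of geometries, optimised at B3LYP-D3(BJ)/def2-SVP, serves both levels.

For this step the calculation gives a reaction energy of -69.6 kcal/mol at B3LYP-D3(BJ)/def2-SVP and of -75.9 kcal/mol at ωB97M-V/def2-TZVP: a shift of -6.3 kcal/mol.

For this class (1,539 counted steps), the shift has its median at -7.2 kcal/mol; -9.6 kcal/mol to -5.8 kcal/mol holds eight of ten; this step, one of those counted, lies inside that span.

For a further step of this class, the class's rule gives that step's reaction energy at ωB97M-V/def2-TZVP as the one at B3LYP-D3(BJ)/def2-SVP less 7.2 kcal/mol, with a margin of 2.4 kcal/mol, that span's farthest reach from its median; such a margin covers the move from one level to the other and says nothing of the error left at the second.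

Applied to this step, the rule turns -69.6 kcal/mol into -76.8 kcal/mol (less 7.2 kcal/mol); at ωB97M-V/def2-TZVP the calculation gives -75.9 kcal/mol; the two values lie 0.9 kcal/mol apart, inside the margin.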